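The thiocyanate group of `[CH2:6]=[C:9](CC#N)[CH2:7][S:3][C:1]#[N:4]` sits through S3 on the methylene carbon C7, C7 is joined to C9, and C9 bears a cyanomethyl group and a double bond to the terminal methylene carbon C6. The step as drawn is `N#CC[C:9](=[CH2:6])[CH2:7][S:3][C:1]#[N:4]>>N#CC[C:9]([CH2:6][N:4]=[C:1]=[S:3])=[CH2:7]`. The step drawn here, read from left to right, is a [3,3]-sigmatropic rearrangement of an allylic cyanate or thiocyanate to an isocyanate or isothiocyanate. The reactant is an allylic thiocyanate, in which S3 is bonded to C7 and C1, and C1 carries a triple bond to N4. The product `[CH2:7]=[C:9](CC#N)[CH2:6][N:4]=[C:1]=[S:3]` is an allylic isothiocyanate, in which N4 is bonded to C1 and C6, and S3 is bonded to C1 alone. The N4-C6 bond is new on the product side, and the S3-C7 bond is gone. N4-C1 drops to a double bond, and C1-S3 rises to a double bond. Within the three-carbon unit, C9-C6 drops to a single bond and C7-C9 rises to a double bond. C7 is the terminal methylene carbon of the product. Both levels are run on one set of geometries, from B3LYP-D3(BJ)/def2-SVP; electronic energies in the gas phase are used throughout; each reaction energy is taken between the reactant and the product, each at its lowest located minimum. The reaction energy of this step is -11.3 kcal/mol at B3LYP-D3(BJ)/def2-SVP, -3.3 kcal/mol at ωB97M-V/def2-TZVP, a shift of +8.0 kcal/mol. Over 378 counted steps of this class, the shift has its median at +5.6 kcal/mol; +2.3 kcal/mol to +8.8 kcal/mol holds eight of ten; among those counted, this step lies inside that span. Given a further step of the class, the reaction energy at ωB97M-V/def2-TZVP is estimated as the one at B3LYP-D3(BJ)/def2-SVP plus 5.6 kcal/mol, allowing 3.3 kcal/mol, as far as that span reaches from the median; the margin tells how well the one level can stand in for the other in this class, not how accurate either is. Worked on this step, -11.3 kcal/mol plus 5.6 kcal/mol makes -5.7 kcal/mol; the calculation at ωB97M-V/def2-TZVP has -3.3 kcal/mol; 2.4 kcal/mol apart, inside the margin.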